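`CC(=O)O/[CH:7]=[CH:3]/[CH:9]=[CH2:8].C[C:1]#[C:4]C#N>>CC(=O)O[C@H:7]1[CH:3]=[CH:9][CH2:8][C:1](C)=[C:4]1C#N`

`CS(=O)(=O)/[CH:7]=[CH:3]/[CH:9]=[CH2:8].C[C:1]#[C:4]C#N>>CS(=O)(=O)[C@@H:7]1[CH:3]=[CH:9][CH2:8][C:1](C)=[C:4]1C#N`

The pair shown is made of two reactions of a single class: each time, from left to right as drawn, a Diels-Alder reaction with an alkyne as the dienophile.

The acetoxy member and the methylsulfonyl member share one alkyne on the left-hand side, with a methyl group on C1 and a cyano group on C4. The left-hand side of each member also holds a diene: the chain C7, C3, C9, C8, with double bonds at C3-C7 and C8-C9 and a methylene end at C8. The right-hand side of each member is a single molecule with a six-membered ring of C7, C3, C9, C8, C1 and C4. That ring has two bonds that the left-hand side lacks: C8-C1 forms and C7-C4 forms. No bond is gone outright. C3-C7 drops to a single bond, C8-C9 drops to a single bond, and C9-C3 rises to a double bond. C1-C4 is a triple bond on the left-hand side and a double bond in the ring. The one group changed is the substituent on C7: an acetoxy group, joined through oxygen, in the acetoxy member, and a methylsulfonyl group, joined through sulfur, in the methylsulfonyl member. On both sides it sits directly on an atom whose bonds change: on the left-hand side at the end of the diene, on the right-hand side on the ring carbon bonded to C3 and C4.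

Right-hand side less left-hand side, taken between the separate, relaxed molecules of the two sides: that is either member's reaction energy; neither kind of energy has structures of its own: structures and harmonic frequencies are those of B3LYP-D3(BJ)/def2-SVP; only the kind of energy changes; level and medium stay B3LYP-D3(BJ)/def2-SVP and the gas phase; two reaction energies within 1.0 kcal/mol of each other are too close to call; otherwise the more negative one is named as the lower; the zero-point-corrected energy of a molecule is its electronic energy together with what its harmonic vibrations hold at absolute zero.

In electronic energy, -60.7 kcal/mol is computed as the reaction energy of the acetoxy member, -67.6 kcal/mol as that of the methylsulfonyl member; the two differ by 6.9 kcal/mol, with the methylsulfonyl member the lower.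

For the reaction energy in the zero-point-corrected energy the calculation returns -55.9 kcal/mol for the acetoxy member and -62.9 kcal/mol for the methylsulfonyl member: a difference of 7.0 kcal/mol, and the methylsulfonyl member lies lower.

The difference, the methylsulfonyl member's reaction energy less the acetoxy member's, is itself a reaction energy: that of a formal exchange, the methylsulfonyl member's reaction run forwards and the acetoxy member's run backwards.

The acetoxy member's reaction energy shifts by +4.8 kcal/mol between electronic energy and the zero-point-corrected energy; the methylsulfonyl member's shifts by +4.7 kcal/mol; that takes the difference from -6.9 kcal/mol to -7.0 kcal/mol: a change of 0.1 kcal/mol.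

From 157 reactions of this class 112 pairs were formed and counted: a pair's difference changes by a median of 0.2 kcal/mol, against 4.7 kcal/mol for a reaction energy alone, both as sizes; in eight pairs out of ten the change is 0.4 kcal/mol or less; for the 92 pairs that can be ranked in electronic energy, the ranking in the zero-point-corrected energy is the same in 90, reversed in none and too close to call in 2; this pair was itself counted for the class.

In the case of one more pair from this class, take the difference as it stands in electronic energy and use that value in the zero-point-corrected energy: eight pairs out of ten stay within 0.4 kcal/mol; the ranking is kept in 90 of 92 ranked pairs; one reaction energy alone shifts by 4.7 kcal/mol in the median, at least double the 0.2 kcal/mol of a difference; the accuracy of the harmonic treatment is not what these counts test.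

The rule, applied to this pair, misses by 0.1 kcal/mol, within the 0.4 kcal/mol allowed; in electronic energy as in the zero-point-corrected energy, the lower reaction energy belongs to the methylsulfonyl member.

How often such an estimate holds was counted on some computed cases of the class; for further cases it may hold less often.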